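`[CH:3]#[N+:1][NH-:8].CCO[C:6]1=[CH:9]CCC1`

Here are the two bonds you have to make today, C3-C9 and N8-C6, and this is the reaction that makes them: `[CH:3]#[N+:1][NH-:8].CCO[C:6]1=[CH:9]CCC1>>CCO[C@@:6]12CCC[C@@H:9]1[CH:3]=[N:1][NH:8]2`. As drawn, from left to right, this step is a 1,3-dipolar cycloaddition of a nitrile imine to an alkene. No bond is drawn as breaking outright. C9-C6 drops to a single bond, and C3-N1 is drawn triple on the left and double on the right.

Now read the partners with me. In `[CH:3]#[N+:1][NH-:8]` you have three heavy atoms in a row: C3 carries one hydrogen and a triple bond to N1, N1 carries the formal positive charge, and N8 carries one hydrogen and the formal negative charge. The two ends of that chain are C3 and N8. In `CCO[C:6]1=[CH:9]CCC1` you see a ring of five atoms with a double bond from C6 to C9. C6 carries the ethoxy group, C9 carries one hydrogen, and the other three ring atoms are methylene groups.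

Put the two drawings side by side. C3 goes to C9 and N8 goes to C6, so the new ring holds C3, N1, N8, C6 and C9. Look at the product, `CCO[C@@:6]12CCC[C@@H:9]1[CH:3]=[N:1][NH:8]2`: that ring shares C9-C6 with the old ring, and C6 now carries both the ethoxy group and N8. C3, C9 and N8 each keep their hydrogen, so no hydrogen moves.

What the drawing leaves open is the course of the path, and for that you need numbers. For the energies: the setting, unless another is named: electronic energy, B3LYP-D3(BJ)/def2-SVP, the gas phase, with a barrier measured from the complex of the two partners. Bond orders are Wiberg bond orders in the IAO basis and charges are IAO charges.

Let's walk along the path from the reactant end. Take the distances C3-C9 and N8-C6: 1% into the stretch of the path in which the bonds change, the electronic energy at B3LYP-D3(BJ)/def2-SVP in the gas phase stands at 8.9 kcal/mol above the complex of the two partners; C3-C9 is 2.54 Å long (bond order 0.08), N8-C6 is 2.93 Å long (0.03).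

How high is the barrier on this path? The calculation arrives at a barrier of 12.5 kcal/mol at B3LYP-D3(BJ)/def2-SVP in the gas phase, in electronic energy, above the complex of the two partners. Right beside it stands a barrier of 14.0 kcal/mol at ωB97M-V/def2-TZVP//B3LYP-D3(BJ)/def2-SVP in the gas phase, in electronic energy, above the complex of the two partners.

Where does the transition state lie? The transition state is reached at 22% of the stretch of the path in which the bonds change. Judged by how far the bond changes have come at the transition state, 21% on average (under 40% early, over 60% late), the transition state is early; the per cent of the stretch says where it lies on the way, which is another measure.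

Now turn to the pair of new bonds. Do C3-C9 and N8-C6 change together or one after the other? Along the path C3-C9 changes before N8-C6. Along the path the bonds change in one stage. In numbers, C3-C9 has made half of its change by 32% of the stretch of the path in which the bonds change, and N8-C6 has made half of its change by 64% of that stretch.

Look once again at C3-C9 and N8-C6: 75% into the stretch of the path in which the bonds change, the electronic energy at B3LYP-D3(BJ)/def2-SVP in the gas phase stands at 22.6 kcal/mol below the complex of the two partners; C3-C9 is 1.53 Å long (bond order 0.96), N8-C6 is 2.07 Å long (0.61).

From the point at 75% of that stretch the energy has 32.4 kcal/mol yet to fall to the minimum at the product end of the path. The step has a reaction energy of -55.0 kcal/mol at B3LYP-D3(BJ)/def2-SVP in the gas phase, in electronic energy, between the minima at the two ends of the path.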